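On the five-membered ring of `O=[c:6]1[o:2][c:4](-c2ccc(C3CCC3)cc2)[n:8][s:9]1`, the carbon C4 bears the aryl ring, a benzene ring with a cyclobutyl group para to the point of attachment. C4 is joined to O2 on one side and to N8 on the other. The neighbouring carbon C6 carries the exocyclic carbonyl oxygen and stands between O2 and S9, and S9 closes the ring through N8. The ring holds C4, N8, S9, C6 and O2 and nothing else, so every ring atom is a reacting atom. The reaction as drawn is `O=[c:6]1[o:2][c:4](-c2ccc(C3CCC3)cc2)[n:8][s:9]1>>O=[C:6]=[O:2].c1cc([C:4]#[N+:8][S-:9])ccc1C1CCC1`.

As drawn, from left to right, this step is a loss of carbon dioxide from a 1,3,4-oxathiazol-2-one to a nitrile sulfide.

Two ring bonds break, C4-O2 and S9-C6, and no new bond forms. The carbon dioxide takes C6, O2 and the carbonyl oxygen. The other fragment keeps C4 with its aryl ring, joined through N8 to S9; the formal positive charge is drawn on N8 and the formal negative charge on S9.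

Which of the two bonds should loosen first, and how high should the climb be? The forecaster reasoned that S9-C6 would be the weakest link in the ring. It reasoned that the aryl group would reinforce C4-O2 and that this bond would break later, so S9-C6 should lead. The forecaster expected one stage, with a single transition state and no intermediate. The reaction should cost energy, and the forecaster judged the transition state to be central. The step should need heating, and the forecaster expected a barrier to match.

Barriers are counted from the minimum at the reactant end of the path; unless something else is named they are given in electronic energy, in the gas phase, at B3LYP-D3(BJ)/def2-SVP. Bond orders are Wiberg bond orders in the IAO basis and charges are IAO charges.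

Near the start of the stretch, the atoms to watch are C4, O2, S9 and C6. 1% into the stretch of the path in which the bonds change, the electronic energy at B3LYP-D3(BJ)/def2-SVP in the gas phase stands at 6.0 kcal/mol above the minimum at the reactant end of the path; C4-O2 is 1.46 Å long (bond order 0.96), S9-C6 is 1.84 Å long (0.98).

Where does the transition state lie? The transition state comes at 48% of the stretch of the path in which the bonds change. The blind forecast that the transition state would be central does not hold: judged by how far the bond changes have come, the transition state is late.

The calculation gives a barrier in electronic energy above the minimum at the reactant end of the path at B3LYP-D3(BJ)/def2-SVP in the gas phase that comes to 33.5 kcal/mol. Beside it stands a barrier in electronic energy above the minimum at the reactant end of the path at ωB97M-V/def2-TZVP//B3LYP-D3(BJ)/def2-SVP in the gas phase that comes to 41.0 kcal/mol. As to the height of the climb, the blind forecast of 32.0 kcal/mol for the barrier in electronic energy above the minimum at the reactant end of the path at B3LYP-D3(BJ)/def2-SVP in the gas phase lies 1.5 kcal/mol under the calculated value and counts as a hit. The blind forecast that the path would run in one stage holds: the path has a single stage.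

Does S9-C6 change along with C4-O2, or does one go ahead of the other? The forecast that S9-C6 would change before C4-O2 along the path does not hold: along the path S9-C6 lags behind C4-O2. Read bond by bond, C4-O2 reaches half of its change at 32% of the stretch of the path in which the bonds change, and S9-C6 reaches half of its change at 48% of that stretch.

The bonds to read at the next point are again C4-O2 and S9-C6. 73% into the stretch of the path in which the bonds change, the electronic energy at B3LYP-D3(BJ)/def2-SVP in the gas phase stands at 27.6 kcal/mol above the minimum at the reactant end of the path; C4-O2 is 2.30 Å long (bond order 0.07), S9-C6 is 2.44 Å long (0.26). The point at 73% of that stretch is not the path's end: its energy stands 19.2 kcal/mol above the minimum at the product end of the path. The step has an 8.4 kcal/mol reaction energy in electronic energy between the minima at the two ends of the path at B3LYP-D3(BJ)/def2-SVP in the gas phase.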